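Bonds to make and break in `c1cc([C:6]2=[CH:4][CH2:5]O[CH2:3]2)co1>>c1cc(-[c:6]2[cH:4][cH:5]o[cH:3]2)co1.[H][H]`: H3-H5 is the new bond, and H3-C3 and C5-H5 are lost. As drawn, from left to right, this step is a loss of dihydrogen from a five-membered ring (a 1,4-elimination across the ring).

Left side first, and it's one molecule: a dihydrofuran, meaning a five-membered ring of four carbons and one oxygen with a single carbon-carbon double bond, drawn between C6 and C4. C6 carries a furan ring as a substituent, attached through a carbon that isn't next to that furan's oxygen. C3 and C5 are the ring's two saturated carbons, and both are bonded to the ring oxygen. Each has two hydrogens: H3 and a second one on C3, H5 and a second one on C5. Note the asymmetry: C3 is bonded to C6, the carbon with the furan substituent, whereas C5 is bonded to C4, which carries a hydrogen.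

Right side, two molecules. One is dihydrogen, made of H3 and H5, which start out on different carbons. The other is a bifuran: two furan rings joined by a single bond, one of them the old dihydrofuran ring, now with one hydrogen apiece on C3 and C5. Within that ring, C6-C4 drops to a single bond. C3-C6 rises to a double bond, and C4-C5 rises to a double bond.

A single level serves throughout, B3LYP-D3(BJ)/def2-SVP in the gas phase, for geometries and harmonic frequencies too; both reaction energies are taken between the separate, relaxed molecules of the two sides, the reactant side's energy being taken off the product side's; the class is one in which one molecule becomes two. This step has an electronic reaction energy of 14.4 kcal/mol; with zero-point energy it stands at 6.8 kcal/mol: a correction of -7.6 kcal/mol. The correction is a change in zero-point energy, the energy that every vibration keeps even at absolute zero: where one molecule splits, some of its vibrations turn into translation and rotation of the two parts, which takes from the product side's zero-point energy. Leaving the class aside and counting all 8,144 computed steps in which one molecule becomes two, none larger than 24 non-hydrogen atoms, the median of the corrections is -3.8 kcal/mol and four in five fall between -5.0 kcal/mol and -2.4 kcal/mol; for a step whose class is not counted, that gives: electronic reaction energy less 3.8 kcal/mol, margin 1.4 kcal/mol. -7.7 kcal/mol is the median correction of 210 counted steps of this one class; four in five of them lie from -8.9 kcal/mol to -7.6 kcal/mol; the step told here stands at the upper end of that range. To estimate the reaction energy with zero-point energy of a further step of this class, take 7.7 kcal/mol off its electronic reaction energy and allow 1.2 kcal/mol (how far that range reaches from its median); the two margins come from how far the corrections scatter; the error of the level itself is in neither. On this step, by the count of molecules alone, 14.4 kcal/mol less 3.8 kcal/mol gives 10.6 kcal/mol, 3.8 kcal/mol from the computed 6.8 kcal/mol: outside the count's margin of 1.4 kcal/mol. By the class's median, 14.4 kcal/mol less 7.7 kcal/mol, the estimate for this step is 6.7 kcal/mol: a gap of 0.1 kcal/mol to the computed 6.8 kcal/mol, inside the class's margin of 1.2 kcal/mol; on this step the class's rule is the closer of the two.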